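`c1coc([C:5](CCC/[CH:6]=[CH:3]/[CH:7]=[CH2:9])=[CH2:8])c1`

A furan ring, joined through the carbon next to its oxygen, stands on C5, and C5 also carries a chain of three methylene groups that ends at C6. The whole step as drawn is `c1coc([C:5](CCC/[CH:6]=[CH:3]/[CH:7]=[CH2:9])=[CH2:8])c1>>c1coc([C@@:5]23CCC[C@H:6]2[CH:3]=[CH:7][CH2:9][CH2:8]3)c1`. On the side of C5 the reactant has a double bond to a terminal methylene, C8, which gives a two-carbon alkene with the furan ring on one of its carbons. On the side of C6 the chain ends in a diene of four carbons, C6, C3, C7 and C9, with double bonds between C6 and C3 and between C7 and C9 and a single bond between C3 and C7. C9 is a second terminal methylene, C3 and C7 each bear one hydrogen, and C6 bears one hydrogen and the chain. The alkene and the diene therefore belong to one molecule, linked by those three methylene groups. The ends of the diene are C6 and C9, and the ends of the alkene are C5 and C8. In the product C9-C8 is a new bond and C6-C5 is a new bond, so a six-membered ring closes through C5, C6, C3, C7, C9 and C8. The chain, C5 and C6 close a second ring of five members, fused to the first at C5 and C6. C5 then has four carbon neighbours, one of them in the furan ring, whose drawn bonds stay as they were. Two bonds form and none breaks, and the remaining four changes are changes of order. The saddle point of this step has the trans shape. How high is the barrier to this step?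

Energies are electronic, at B3LYP-D3(BJ)/def2-SVP; the barrier is counted from the minimum at the reactant end of the path; each number in a solvent rests on single points at the gas-phase geometries and is set against the gas phase; 0.5 kcal/mol or less counts as about the same. The calculation finds a barrier of 20.7 kcal/mol in the gas phase. With the conductor-like model, acetonitrile raises the barrier by 0.3 kcal/mol; toluene raises it by 0.2 kcal/mol: both count as about the same as in the gas phase. With SMD, acetonitrile leaves the barrier unchanged to the tenth of a kcal/mol; toluene raises it by 0.1 kcal/mol: both count as about the same as in the gas phase. For each solvent the two continuum models, the conductor-like one and SMD, give barriers within 0.5 kcal/mol of each other. Charges are IAO charges. The labelled atoms are six carbons, namely C5 with its furan ring, the methylene C8, and the diene carbons C6, C3, C7 and C9; at them C9-C8 forms, C6-C5 forms, C7-C3 rises to a double bond, C9-C7 drops to a single bond, C3-C6 drops to a single bond and C8-C5 drops to a single bond. Signs aside, the labelled atoms bear about as much charge at the transition state as at the reactant end of the path. Of every 100 steps computed alike whose labelled atoms bear about as much charge, signs aside, at the transition state, acetonitrile in the conductor-like model lowers the barrier in 46, leaves it about the same in 36 and raises it in 18: this step is one of the 36 with about the same barrier; in SMD acetonitrile leaves this step's barrier about the same.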